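`CCOC(=O)/[CH:1]=[CH:6]/[CH2:3][N:9]=[N+:7]=[N-:4]`

Bonds to make and break: N4-C1 has to form and N9-C3 has to go, in `CCOC(=O)/[CH:1]=[CH:6]/[CH2:3][N:9]=[N+:7]=[N-:4]>>CCOC(=O)[C@H:1]([CH:6]=[CH2:3])[N:4]=[N+:7]=[N-:9]`.

The step drawn here, read from left to right, is a [3,3]-sigmatropic shift of an allylic azide (Winstein rearrangement).

Left side: `CCOC(=O)/[CH:1]=[CH:6]/[CH2:3][N:9]=[N+:7]=[N-:4]`, an ethyl ester whose carbonyl carbon is attached to C1 of a trans alkene, with the azide joined through N9 to the methylene carbon C3. Right side: `C=C[C@H](N=[N+]=[N-])C(=O)OCC`, an ethyl ester with an azide and a terminal vinyl group on the carbon next to the carbonyl.

Reading the labels along the reactant gives one open chain: N4, N7, N9, C3, C6, C1. N4-C1 is the new bond between its two ends, and N9-C3, in the middle of the chain, breaks. C6-C1 drops to a single bond, and C3-C6 rises to a double bond.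

The azide is attached through its opposite end on the right: N9, the carbon-bound nitrogen of the reactant, is the terminal nitrogen of the product, and N4 is now the one on carbon. N7 is the central nitrogen and carries the formal plus charge on both sides; the formal minus charge stands on N4 in the reactant and on N9 in the product.

C3 is the terminal methylene of the new alkene. C1, an alkene carbon in the reactant, is a stereocentre in the product, drawn as a single enantiomer.

Throughout this class one molecule becomes another; both reaction energies are differences between the reactant and the product, each at its lowest located minimum, product side less reactant side; energies, geometries and harmonic frequencies alike come from B3LYP-D3(BJ)/def2-SVP, gas phase.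

For this step the calculation gives a reaction energy of 4.8 kcal/mol in electronic energy and of 4.6 kcal/mol with zero-point energy: its correction is -0.2 kcal/mol.

Every vibration keeps some energy even at absolute zero, its zero-point energy; the number of molecules stays the same, so no free motion is traded for vibration: the correction comes from vibrations that have grown stiffer or softer.

Over all 14,077 computed steps in which one molecule becomes another, whatever their class, none larger than 26 non-hydrogen atoms, the corrections centre on a median of 0.0 kcal/mol, with four in five between -0.9 kcal/mol and +1.8 kcal/mol; without a class to go by, the estimate is the electronic reaction energy itself, give or take 1.8 kcal/mol.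

Within the class, over 108 counted steps, the correction has its median at -0.5 kcal/mol; -0.9 kcal/mol to -0.3 kcal/mol holds four of five; this step's own correction lies over that range.

The finer rule puts the reaction energy with zero-point energy of a further step of the class at its electronic reaction energy less 0.5 kcal/mol, margin 0.4 kcal/mol, that range's farthest reach from its median; such a margin covers the correction alone and says nothing of how accurate either reaction energy is.

Here the rule by the count of molecules leaves 4.8 kcal/mol as it stands, and the calculation gives 4.6 kcal/mol: a gap of 0.2 kcal/mol, inside that rule's margin of 1.8 kcal/mol.

By the class's median, 4.8 kcal/mol less 0.5 kcal/mol, the estimate for this step is 4.3 kcal/mol: a gap of 0.3 kcal/mol to the computed 4.6 kcal/mol, inside the class's margin of 0.4 kcal/mol; the nearer estimate is the coarser one; a step beyond the end of the class's range that lies nearer the median can still lie inside the class's margin, which is that range's longer side.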